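Only the structures lay before the forecaster, along with the bonds that change, the level and the medium; no number of the calculation was in view. The reaction as drawn is `C=C[N:8]=[N+:2]=[N-:1].C[C:6](C)=[CH:4]C1CCC1>>C=C[N:8]1[N:2]=[N:1][C:6](C)(C)[C@@H:4]1C1CCC1`. As drawn, from left to right, this step is a 1,3-dipolar cycloaddition of an azide to an alkene. In this step, partner A is `C=C[N:8]=[N+:2]=[N-:1]`, which bears N1, N2 and N8, and partner B is `C[C:6](C)=[CH:4]C1CCC1`, which bears C4 and C6. N8 carries the vinyl group, and N1 is the free end of the nitrogen chain. C6 bears two methyl groups, while C4 bears one hydrogen and the cyclobutyl ring. The bonds N8-C4 and N1-C6 form. C4-C6 drops to a single bond, and so does N8-N2. The product, `C=CN1N=NC(C)(C)[C@@H]1C1CCC1`, holds a five-membered ring of three nitrogens and two carbons.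

The forecaster expected N1 to act as the electrophilic end of the azide and N8 as its nucleophilic end. The forecaster judged C6 to be the more nucleophilic carbon of the alkene, probably mistakenly, as that is normally the less substituted carbon, here C4. On the forecaster's premise, N1-C6 should be the shorter forming bond at the transition state. N8-C4 should stay longer because of the cyclobutyl group on C4 and the vinyl group on N8. The N8 end would also engage what the forecaster took for the less activated carbon. The transition state should sit roughly midway along the path. The vinyl group would lower the reactivity of the azide a little. The two methyl groups meeting N1 and the cyclobutyl group meeting N8 should push the barrier up further.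

The calculation locates the saddle point of this step with a single imaginary frequency of 313i cm-1. Along the path the bonds change in one stage. At the saddle point the reacting atoms form a ring of five atoms. Of the stretching of the two forming bonds in the imaginary mode, N8-C4 makes up 33%, and of the stretching of the two forming bonds in the imaginary mode, N1-C6 makes up 67%. The finished ring closes with N8-C4 measuring 1.47 Å at the product end of the path and N1-C6 measuring 1.50 Å. Back at the saddle point, the optimised structure has N8-C4 measuring 2.22 Å at the transition state. The forecast of 2.40 Å for N8-C4 was 0.18 Å too long. Across the ring, the other new bond comes to N1-C6 measuring 2.11 Å. The forecast of 2.12 Å for N1-C6 was 0.01 Å too long, which counts as a hit.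

The electronic side of the same structure comes next, and here the charges are IAO charges and the bond orders are of Wiberg's kind, in the IAO basis, at B3LYP-D3(BJ)/def2-SVP. The saddle point holds the new bonds as N8-C4 with a bond order of 0.29 at the transition state and N1-C6 with a bond order of 0.36. Beside them stand N8-N2 with a bond order of 1.38, C4-C6 with a bond order of 1.47 and N2-N1 with a bond order of 2.07. N8-C4 has made 30% of its change in bond order, and N1-C6 has made 37% of its change in bond order. The two forming bonds have made 34% of their change in bond order on average, with a synchronicity of 0.89 at the transition state. Now the position of the saddle point on the path. The blind forecast that the transition state would be central does not hold: this is an early transition state.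

Between the two molecules, partner A has taken up 0.15 e of charge at the transition state, and partner B has given up 0.15 e of charge at the transition state. On the nitrogen end of the new ring, the charges run from -0.25 e on N8 at the reactant end of the path to -0.19 e on N8 at the transition state. The carbon at the other side of that bond runs from -0.17 e on C4 at the reactant end of the path to -0.08 e on C4 at the transition state.

Energies enter at this point, and unless something else is named, barriers are counted from the separated molecules and given in electronic energy with zero-point energy, in the gas phase, at ωB97M-V/def2-TZVP//B3LYP-D3(BJ)/def2-SVP. Reshaping the reactants comes at a price, and the saddle point demands an electronic distortion energy of partner A of 22.7 kcal/mol at B3LYP-D3(BJ)/def2-SVP in the gas phase. Beside it stands an electronic distortion energy of partner B of 9.0 kcal/mol at B3LYP-D3(BJ)/def2-SVP in the gas phase. Against these costs stands an electronic interaction energy of -18.5 kcal/mol between the two distorted partners at the transition state at B3LYP-D3(BJ)/def2-SVP in the gas phase. The 22.7 kcal/mol of electronic energy to distort partner A, the 9.0 kcal/mol of electronic energy to distort partner B and the electronic interaction energy of -18.5 kcal/mol between them add up to the barrier of 13.2 kcal/mol in electronic energy above the separated molecules at B3LYP-D3(BJ)/def2-SVP in the gas phase. Continuum solvent enters next. Going from the gas phase to the SMD (solvation model based on density) continuum model of acetonitrile at B3LYP-D3(BJ)/def2-SVP, in electronic energy, moves the barrier, counted from the separated molecules, by 0.4 kcal/mol: the two values count as about the same. Going from the gas phase to the SMD (solvation model based on density) continuum model of toluene at B3LYP-D3(BJ)/def2-SVP, in electronic energy, moves the barrier, counted from the separated molecules, by 0.4 kcal/mol: the two values count as about the same. Across the whole step the calculation gives a -28.6 kcal/mol reaction energy at ωB97M-V/def2-TZVP//B3LYP-D3(BJ)/def2-SVP in the gas phase, in electronic energy with zero-point energy, between the separate, relaxed molecules of the two sides. The last question is the height of the barrier. The barrier in electronic energy with zero-point energy above the separated molecules in the gas phase, always with the saddle point and the minima on both sides as optimised at B3LYP-D3(BJ)/def2-SVP, comes to 14.1 kcal/mol at B3LYP-D3(BJ)/def2-SVP, 18.3 kcal/mol at B3LYP-D3(BJ)/def2-TZVP, 14.6 kcal/mol at PBE0-D3(BJ)/def2-SVP, 19.7 kcal/mol at ωB97X-D/6-311+G(d,p) and 21.0 kcal/mol at ωB97M-V/def2-TZVP. The blind forecast of 25.0 kcal/mol for the barrier in electronic energy with zero-point energy above the separated molecules at ωB97M-V/def2-TZVP//B3LYP-D3(BJ)/def2-SVP in the gas phase was 4.0 kcal/mol too high.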